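Groups at the reacting atoms, straight off the drawing of `COC[C@@:7]1([O:1][C:6](SC)=[S:3])CCC[CH2:8]1>>COC[C:7]1=[CH:8]CCC1.CS[C:6](=[O:1])[SH:3]`: C7 carries a methoxymethyl group and the oxygen O1, and its ring neighbour C8 is a methylene carbon bearing H8.

As drawn, from left to right, this step is a Chugaev elimination.

The left side is one molecule, `COC[C:7]1([O:1][C:6](=[S:3])SC)CCC[CH2:8]1`, a cyclopentane in which C7 bears no hydrogen. O1 links C7 to C6, the thiocarbonyl carbon, which holds S3 by a double bond and also bears a methylsulfanyl group. S3 is terminal, bonded to C6 alone.

The right side is two molecules. `COC[C:7]1=[CH:8]CCC1` is a cyclopentene with the methoxymethyl group on the alkene carbon C7; C8, the other alkene carbon, carries one hydrogen. `CS[C:6](=[O:1])[SH:3]` is built on C6, which here carries O1 as a carbonyl oxygen, S3 as a thiol sulfur with the former H8 on it, and the methylsulfanyl group.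

H8-S3 is the new bond on the product side. H8-C8 breaks, and C7-O1 breaks. H8 passes from C8 to S3. C8-C7 rises to a double bond, O1-C6 rises to a double bond, and C6-S3 drops to a single bond.

Each reaction energy is taken between the separate, relaxed molecules of the two sides; all energies are electronic energies in the gas phase; one set of geometries, optimised at B3LYP-D3(BJ)/def2-SVP, serves both levels.

The reaction energy of this step is 3.3 kcal/mol at B3LYP/def2-SVP, 12.7 kcal/mol at B3LYP-D3(BJ)/def2-SVP: the reaction energy shifts by +9.4 kcal/mol.

Over 148 counted steps of this class, the median shift is +7.6 kcal/mol and eight of ten fall between +5.4 kcal/mol and +10.0 kcal/mol; among those counted, this step lies inside that span.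

For a further step of this class, the estimate of the reaction energy at B3LYP-D3(BJ)/def2-SVP is the value at B3LYP/def2-SVP plus 7.6 kcal/mol, usually to within 2.4 kcal/mol, that span's farthest reach from its median; it is the shift's spread that the margin measures: how near either level comes to the true value is another matter.

This step by the rule: 3.3 kcal/mol plus 7.6 kcal/mol comes to 10.9 kcal/mol, against 12.7 kcal/mol at B3LYP-D3(BJ)/def2-SVP; the difference, 1.8 kcal/mol, is inside the margin.

How often such an estimate holds was counted on some computed cases of the class; for further cases it may hold less often.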